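Look at what sits around the reacting atoms in `C[C:5](=[CH2:9])[CH2:7][N+:1](C)(C)[O-:3]>>C[C:5]([CH2:9][O:3][N:1](C)C)=[CH2:7]`. On the left, N1 bears the positive formal charge and carries two methyl groups, the negatively charged O3 and the methylene C7. Next to C7 stands C5, which holds a methyl group and a double bond to the terminal methylene C9. The step drawn here, read from left to right, is a [2,3]-Meisenheimer rearrangement of an allylic amine oxide. Which bonds change, then? C9-O3 forms, and C7-N1 breaks. C5-C7 rises to a double bond, and C9-C5 drops to a single bond. And what do you find new in the product? It carries no formal charge: O3 is now bonded to both C9 and N1, and C7 is the new terminal methylene. Both barriers start from the reactant at its lowest located minimum; B3LYP-D3(BJ)/def2-SVP, gas phase, is the level of geometries, harmonic frequencies and energies alike; in this class one molecule passes through the saddle point. The zero-point energy is the vibrational energy left at absolute zero; the saddle point's share less the starting point's is added to the electronic barrier. A correction of -1.9 kcal/mol leads from this step's barrier of 14.6 kcal/mol in electronic energy to 12.7 kcal/mol with zero-point energy. The class is counted over 91 steps: their median correction is -1.5 kcal/mol, and four in five of them fall between -1.9 kcal/mol and -0.9 kcal/mol; the step told here lies at the lower end of that range. Taking 1.5 kcal/mol off the electronic barrier of each of these steps gave the one with zero-point energy to within 0.6 kcal/mol in at least four cases in five: the margin to keep. Here: 13.1 kcal/mol with the median correction, 12.7 kcal/mol by the calculation: 0.4 kcal/mol apart, inside the margin. This step's electronic barrier is better taken from ωB97M-V/def2-TZVP, which on the same geometries gives 25.0 kcal/mol.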